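A: Here are the bonds to make and break in `C[C:9](=O)[C@@H:2](C)[N:6]=[C:4]=O>>C[C:9](=O)[N:6]1[C:4](=O)[C@@H:2]1C`: C2-C4 forms, C9-N6 forms, C2-C9 breaks, and N6-C4 drops to a single bond.

B: What stands where in the reactant?

A: C2 carries a hydrogen, a methyl group, the carbonyl carbon C9 and the nitrogen N6. N6 is double-bonded to C4, and C4 is double-bonded to its oxygen.

B: And what does the product look like?

A: C9, with its methyl group and its oxygen, has left C2 and sits on N6. C2 stays attached to N6, and C2, C4 and N6 make up a ring of three atoms. C4 keeps its oxygen, and C2 keeps its hydrogen and its methyl group.

B: Which level was used to find the path?

A: The saddle point and the minima on both sides were optimised at B3LYP-D3(BJ)/def2-SVP in the gas phase. At the saddle point the reacting atoms form a ring of four atoms. Every other level is a single point on those geometries.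

B: So the structures stay fixed while the level changes. How high is this saddle point, and how far does that number differ from level to level?

A: Start with the convention: barriers are counted from the minimum at the reactant end of the path; unless something else is named they are given in electronic energy, in the gas phase, at B3LYP-D3(BJ)/def2-SVP. This step has a barrier of 80.7 kcal/mol in electronic energy above the minimum at the reactant end of the path at B3LYP-D3(BJ)/def2-SVP in the gas phase.

B: What do the single points give for the same saddle point?

A: One single point yields a barrier of 80.8 kcal/mol in electronic energy above the minimum at the reactant end of the path at B3LYP/def2-SVP//B3LYP-D3(BJ)/def2-SVP in the gas phase. The remaining one returns a barrier of 77.9 kcal/mol in electronic energy above the minimum at the reactant end of the path at ωB97M-V/def2-TZVP//B3LYP-D3(BJ)/def2-SVP in the gas phase.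

B: Now the two ends of the path. What lies between the minimum of the reactant and the minimum of the product?

A: The optimised minima have a reaction energy in electronic energy between the minima at the two ends of the path at B3LYP-D3(BJ)/def2-SVP in the gas phase that comes to 24.3 kcal/mol. One single point on them yields a reaction energy in electronic energy between the minima at the two ends of the path at B3LYP/def2-SVP//B3LYP-D3(BJ)/def2-SVP in the gas phase that comes to 23.5 kcal/mol. The remaining one returns a reaction energy in electronic energy between the minima at the two ends of the path at ωB97M-V/def2-TZVP//B3LYP-D3(BJ)/def2-SVP in the gas phase that comes to 23.8 kcal/mol.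

B: Back to the barrier. What is the shift against the level of the geometries, taking the same order of levels?

A: In electronic energy in the gas phase, the change from B3LYP-D3(BJ)/def2-SVP to B3LYP/def2-SVP//B3LYP-D3(BJ)/def2-SVP moves the barrier, counted from the minimum at the reactant end of the path, by 0.1 kcal/mol, which counts as about the same.

B: And for the remaining single point?

A: In electronic energy in the gas phase, the change from B3LYP-D3(BJ)/def2-SVP to ωB97M-V/def2-TZVP//B3LYP-D3(BJ)/def2-SVP lowers the barrier, counted from the minimum at the reactant end of the path, by 2.7 kcal/mol.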